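In `CCC/[CH:1]=[N+:5]1/CCC(=O)[N-:3]1` a propyl group sits on C1, which is doubly bonded to N5, the ring nitrogen with the formal positive charge. N5 is bonded directly to N3, which bears the formal negative charge and stands next to the ring carbonyl group. In `C[CH:4]=[O:2]` the carbonyl carbon C4 carries a methyl group and a hydrogen, and is doubly bonded to O2. The step as drawn is `CCC/[CH:1]=[N+:5]1/CCC(=O)[N-:3]1.C[CH:4]=[O:2]>>CCC[C@H:1]1[N:5]2CCC(=O)[N:3]2[C@@H:4](C)[O:2]1`. Two bonds form, C1-O2 and N3-C4. In the product C1-N5 drops to a single bond, and O2-C4 drops to a single bond. The product is bicyclic, with two five-membered rings sharing a nitrogen-nitrogen bond. The step drawn here, read from left to right, is a 1,3-dipolar cycloaddition of an azomethine imine to a carbonyl group.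

How high is the saddle point between these two ends? In which kind of energy is its height given, and from which zero is it counted? Unless something else is named, an energy here is an electronic energy at ωB97M-V/def2-TZVP on geometries from B3LYP-D3(BJ)/def2-SVP in the gas phase and a barrier is counted from the separated molecules. The calculation finds a barrier of 4.9 kcal/mol at ωB97M-V/def2-TZVP//B3LYP-D3(BJ)/def2-SVP in the gas phase, in electronic energy, above the separated molecules.

From this bare electronic energy a ladder of other kinds of energy leads on. Zero-point energy is the vibrational energy that a molecule retains even in its lowest vibrational state. The first rung of the ladder is a barrier of 7.4 kcal/mol at ωB97M-V/def2-TZVP//B3LYP-D3(BJ)/def2-SVP in the gas phase, in electronic energy with zero-point energy, above the separated molecules. The second rung is a barrier of 6.2 kcal/mol at ωB97M-V/def2-TZVP//B3LYP-D3(BJ)/def2-SVP in the gas phase, in enthalpy, above the separated molecules. The third rung is a barrier of 21.6 kcal/mol at ωB97M-V/def2-TZVP//B3LYP-D3(BJ)/def2-SVP in the gas phase, in free energy (harmonic, 1 atm), above the separated molecules. The treatment of the low modes brings a barrier of 21.2 kcal/mol at ωB97M-V/def2-TZVP//B3LYP-D3(BJ)/def2-SVP in the gas phase, in free energy (low modes after Grimme, 1 atm), above the separated molecules. The choice of standard state brings a barrier of 19.7 kcal/mol at ωB97M-V/def2-TZVP//B3LYP-D3(BJ)/def2-SVP in the gas phase, in free energy (harmonic, 1 M), above the separated molecules, and with both choices made the saddle point stands at a barrier of 19.3 kcal/mol at ωB97M-V/def2-TZVP//B3LYP-D3(BJ)/def2-SVP in the gas phase, in free energy (low modes after Grimme, 1 M), above the separated molecules.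

From where is the count made? Two partners offer two zeros: the separated molecules and the complex that they form. Counted from the complex, the calculation has a barrier of 14.2 kcal/mol at ωB97M-V/def2-TZVP//B3LYP-D3(BJ)/def2-SVP in the gas phase, in electronic energy, above the complex of the two partners. The same zero carries a barrier of 18.2 kcal/mol at ωB97M-V/def2-TZVP//B3LYP-D3(BJ)/def2-SVP in the gas phase, in free energy (harmonic, 1 atm), above the complex of the two partners. The gap between the two zeros is a quantity of its own. Counted from the complex of the two partners the barrier in electronic energy at B3LYP-D3(BJ)/def2-SVP in the gas phase is 11.2 kcal/mol higher than counted from the separated molecules. The depth of the complex is no sharp number here: in a double-zeta basis close partners borrow each other's basis functions, and that lowers both the complex and the transition state by a few kcal/mol against the separated molecules.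

What remains is where the step leads. The step has a -15.1 kcal/mol reaction energy at ωB97M-V/def2-TZVP//B3LYP-D3(BJ)/def2-SVP in the gas phase, in electronic energy, between the minima at the two ends of the path. The calculation also gives a -10.8 kcal/mol reaction energy at B3LYP-D3(BJ)/def2-SVP in the gas phase, in electronic energy, between the minima at the two ends of the path.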